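The bond to make in `CN(C)C(=O)[C:8](/[CH:3]=[CH:2]\[CH:9]=[CH:6]\C)=[C:5]=O>>CN(C)C(=O)[C:8]1=[CH:3][CH:2]=[CH:9][C@H:6](C)[C:5]1=O` is C5-C6, which forms between the ketene carbon that carries the oxygen and the far end of the diene chain, and no bond breaks outright. Along the path of the new ring the double bonds shift: C5-C8 drops to a single bond, C8-C3 rises to a double bond, C3-C2 drops to a single bond, C2-C9 rises to a double bond, and C9-C6 drops to a single bond. The reactant is an open-chain ketene with an unbranched four-carbon diene attached at its outer carbon, C8. A dimethylamide group sits on C8 as well, bonded through its carbonyl carbon. At the other end of the diene, C6 carries a methyl group and one hydrogen, while C3, C2 and C9 each carry one hydrogen. The product is a six-membered cyclic ketone. In it, C6 is a saturated ring carbon and a stereocentre, bearing the methyl group, a hydrogen and the new bond to C5. C5 is now the ring's ketone carbon, lying between C6 and C8.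

Of this reaction's class 33 reactions are computed by us and summarised on a card (the numbers of one class's reactions, counted together); each is, as drawn, a six-electron ring closure of a dienylketene to a cyclohexa-2,4-dienone; these reactions all start from a dienylketene with an (E) methyl group on the diene's end carbon and a group on the ketene's outer carbon. The setting: electronic energy, ωB97M-V/def2-TZVP//B3LYP-D3(BJ)/def2-SVP, the gas phase; a barrier is measured from the minimum at the reactant end of the path. The card's barriers have a median of 8.9 kcal/mol; eight of ten lie between 4.7 kcal/mol and 10.9 kcal/mol. The card's test on itself: each member is left out in turn and given the median of the others; the mean absolute error is 1.6 kcal/mol, and 67% of the estimates lie within two kcal/mol. For this reaction the estimate, the median of the other members, is 8.9 kcal/mol. 9.8 kcal/mol is the barrier from this reaction's own calculation. Held against the range that eight in ten of the card's barriers fill, this barrier lies inside it. At 0.9 kcal/mol too low, the estimate's miss is smaller than the card's mean error of 1.6 kcal/mol. At the saddle point, the card has C5-C6 between 2.16 Å and 2.32 Å in eight of ten reactions and estimates 2.23 Å; calculated: 2.19 Å.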